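I start with what the forecaster could see. It had the two structures, the list of bonds that change, the method and the medium. It had no energy, no length and no geometry of the saddle point.

The reactant is `C1[c:2]2[n:5][cH:1][cH:8][n:7]2[CH2:3]1`. A five-membered ring holds two nitrogens, N5 and N7, with C2 between them. A four-membered ring is fused onto it. That small ring runs through C2, N7, C3 and one unlabelled methylene carbon. The product is `C1[C:2]2([N:5]=[CH:1][CH:8]=[N:7]2)[CH2:3]1`. Now C2 carries four single bonds and is shared by two rings. One is a three-membered carbon ring made of C2, C3 and the unlabelled methylene. The other is the five-membered ring, now drawn with two carbon-nitrogen double bonds.

I read off the changes. C3-N7 breaks. C3-C2 forms. C3 moves from N7 to the neighbouring atom C2, and nothing from outside takes part. C3, C2 and N7 are the three atoms of the reacting ring. Inside the five-membered ring the drawn double bonds move to new places.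

Now the forecast. The forecaster reasoned that the small ring would gain nothing worth naming in the change. It thought the five-membered ring would give up its cyclic delocalisation outright. The forecaster argued that C3 should have no substituent able to spread charge in a bridged arrangement. It held that C2 would offer no electron demand to invite the shift. The forecaster concluded that the barrier should be high. It expected the transition state to lie late. The forecaster pictured C3 bridging the edge between C2 and N7 unsymmetrically. It expected the new bond to C2 to be close to its final length, and it expected the bond to N7 to be stretched beyond an ordinary single bond.

I commit to that as the expectation and move to the calculation. Geometry comes before energy. I begin at the two ends of the path. For the old bond the calculation gives C3-N7 measuring 1.47 Å at the reactant end of the path. For the new bond it gives C3-C2 measuring 1.53 Å at the product end of the path. Between these two ends stands the saddle point, and there the calculation gives C3-C2 at 1.88 Å and C3-N7 at 2.02 Å at the transition state. This saddle point leaves the new bond further from its final length than the forecaster's "close" suggested. It has a single imaginary frequency of 475i cm-1. I ask what moves in that mode. In the calculation, C3-N7 makes up 85% of the stretching of the two forming and breaking bonds in the imaginary mode.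

How far have the two bonds changed? A convention is needed here: the charges are IAO charges and the bond orders are of Wiberg's kind, in the IAO basis. The calculation gives a bond order of 0.36 for C3-C2 at the transition state and a bond order of 0.40 for C3-N7. As a fraction of the way, C3-C2 has made 41% of its change in bond order, and C3-N7 has made 60% of its change in bond order. For the pair, on average the two forming and breaking bonds stand at 50% of their change in bond order. The calculation also gives a synchronicity of 0.81 at the transition state. As for the course of the whole change, the path runs in one stage.

I look at the five-membered ring next. Around it the calculation gives a bond order of 1.40 for C8-N7 at the transition state, a bond order of 1.41 for C2-N5 and a bond order of 1.39 for N5-C1. The carbon-carbon edge shows a bond order of 1.43 for C1-C8.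

Where does charge go? On the nitrogen that C3 leaves, the calculation gives a charge of -0.11 e on N7 at the reactant end of the path. At the saddle point it gives a charge of -0.29 e on N7 at the transition state. The migrating carbon shows a charge of -0.11 e on C3, and its new partner shows a charge of 0.23 e on C2.

Now the energies. One convention for them: energies are given in electronic energy at B3LYP-D3(BJ)/def2-SVP in the gas phase, unless something else is named, and a barrier is counted from the minimum at the reactant end of the path. How high is the climb? In the calculation, the same saddle point gives a barrier in electronic energy above the minimum at the reactant end of the path in the gas phase of 27.0 kcal/mol at M06-2X/def2-TZVP, 27.8 kcal/mol at ωB97M-V/def2-TZVP and 28.5 kcal/mol at B3LYP-D3(BJ)/def2-SVP. Between the two ends the calculation gives a reaction energy of -1.3 kcal/mol in electronic energy between the minima at the two ends of the path at B3LYP-D3(BJ)/def2-SVP in the gas phase.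

I go through the guesses one by one. On the height of the climb: the blind forecast of 52.0 kcal/mol for the barrier in electronic energy above the minimum at the reactant end of the path at B3LYP-D3(BJ)/def2-SVP in the gas phase came out 23.5 kcal/mol too high. On where the saddle point stands along the path: the blind forecast that the transition state would be late does not hold: the transition state is central. On the new bond: the blind forecast of 1.85 Å for C3-C2 at the transition state came out 0.03 Å too short, which counts as a hit. On the old bond: the forecast of 1.95 Å for C3-N7 came out 0.07 Å too short, which counts as a hit.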